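`CC/[C:9](C)=[S+:1]/[O-:8].c1coc([C:3]#[CH:7])n1>>CC[C@:9]1(C)[S:1][O:8][CH:7]=[C:3]1c1ncco1`

`CC/[C:9](C)=[S+:1]/[O-:8].FC(F)(F)[C:3]#[CH:7]>>CC[C@:9]1(C)[S:1][O:8][CH:7]=[C:3]1C(F)(F)F`

The two reactions drawn here belong to one class: read from left to right, each is a 1,3-dipolar cycloaddition of a sulfine (a thiocarbonyl oxide) to an alkyne.

The single change between the two structures is the group on C3: the oxazol-2-yl member carries an oxazol-2-yl ring there, joined through the ring carbon between its oxygen and nitrogen, and the trifluoromethyl member carries a carbon with three fluorines. C3 is itself a reacting atom, one end of the new bond C9-C3. The sulfine is the same molecule in both reactions: C9 bears a methyl and an ethyl group and is doubly bonded to S1, and S1, drawn with a positive formal charge, carries O8, drawn with a negative one. The alkyne in each reaction is terminal, with the triple bond C3-C7 and a single hydrogen on C7. In both reactions two bonds form, C9-C3 and O8-C7, and none breaks as drawn. C9-S1 drops to a single bond, and C3-C7 is a double bond in the products. Each product is a five-membered ring running C9, S1, O8, C7, C3, with sulfur and oxygen as neighbours and no formal charges. C9 is now a stereocentre bearing methyl, ethyl, S1 and C3, and C3 keeps the group of its member.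

Electronic energy and the gas phase apply to every barrier here; both levels use one set of geometries, optimised at B3LYP-D3(BJ)/def2-SVP; both members' barriers are counted from the separated molecules; which barrier is the lower is said only for gaps over 1.0 kcal/mol. For the oxazol-2-yl member the barrier at B3LYP-D3(BJ)/def2-SVP is 8.8 kcal/mol, for the trifluoromethyl member it is 7.5 kcal/mol, a gap of 1.3 kcal/mol with the trifluoromethyl member as the lower. The oxazol-2-yl member's barrier stands at 18.4 kcal/mol and the trifluoromethyl member's at 17.7 kcal/mol at B3LYP-D3(BJ)/def2-TZVP: 0.7 kcal/mol apart, and so too close to call. The change from B3LYP-D3(BJ)/def2-SVP to B3LYP-D3(BJ)/def2-TZVP moves the oxazol-2-yl member's barrier by +9.6 kcal/mol and the trifluoromethyl member's by +10.2 kcal/mol; the trifluoromethyl member's barrier less the oxazol-2-yl member's makes a gap of -1.3 kcal/mol before the change and of -0.7 kcal/mol after, a move of 0.6 kcal/mol. Taking the counted pairs of the class together, 562 pairs of 457 reactions, the sizes of the moves have these medians: 8.1 kcal/mol for a barrier, 0.6 kcal/mol for a gap; for eight of ten gaps the move is 1.0 kcal/mol or less; of the 276 pairs whose gap is called at B3LYP-D3(BJ)/def2-SVP, the order at B3LYP-D3(BJ)/def2-TZVP is the same in 217, the reverse in none and too close to call in 59; the count takes in this pair too. Turning to a further pair of the class, carry the gap over from B3LYP-D3(BJ)/def2-SVP to B3LYP-D3(BJ)/def2-TZVP unchanged and allow 1.0 kcal/mol, which covers eight cases of ten; the barriers themselves move at least twice as far: 8.1 kcal/mol in the median against 0.6 kcal/mol; what is counted is what the change of level does to a pair's gap, not the error of either level. Worked on this pair: a move of 0.6 kcal/mol, within the allowance of 1.0 kcal/mol; and the order that is called at B3LYP-D3(BJ)/def2-SVP cannot be called at B3LYP-D3(BJ)/def2-TZVP.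

How often such an estimate holds was counted on some computed cases of the class; for further cases it may hold less often.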